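Five atoms make up the ring in which the bonds change, and a sceptic wants to see them drawn: `C=C[C:9]#[N+:2][O-:7].C[CH:3]=[S:5]>>C=C[C:9]1=[N:2][O:7][C@@H:3](C)[S:5]1`. Read along the ring of the product, they are C9, N2, O7, C3 and S5. The step drawn here, read from left to right, is a 1,3-dipolar cycloaddition of a nitrile oxide to a thiocarbonyl group. On the left, C9 and O7 are the two ends of one molecule, joined through N2, which bears a formal positive charge while O7 bears a negative one. C3 and S5 are the two atoms of the thiocarbonyl double bond, and C3 carries the methyl group. Two bonds must form: C9-S5 and O7-C3. S5-C3 drops to a single bond. C9-N2 is drawn triple on the left and double on the right. The ring carries no formal charges, and the vinyl group on C9 is drawn alike on both sides.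

What has to be known? How high is the saddle point between these two ends? And when one saddle point can be quoted as several numbers, which of them is meant?

Start with the bare figure. Energies are given in electronic energy at ωB97M-V/def2-TZVP//B3LYP-D3(BJ)/def2-SVP in the gas phase, unless something else is named, and a barrier is counted from the separated molecules. The calculation finds a barrier of 2.5 kcal/mol in electronic energy above the separated molecules at ωB97M-V/def2-TZVP//B3LYP-D3(BJ)/def2-SVP in the gas phase.

Is that figure enough? It leaves the vibrations of the molecules out of account. With zero-point energy included, the saddle point shows a barrier of 3.5 kcal/mol in electronic energy with zero-point energy above the separated molecules at ωB97M-V/def2-TZVP//B3LYP-D3(BJ)/def2-SVP in the gas phase.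

The enthalpy of activation is the difference in enthalpy between the saddle point and the separated molecules, the heat taken up in reaching the saddle point at constant pressure. Its value here is a barrier of 3.0 kcal/mol in enthalpy above the separated molecules at ωB97M-V/def2-TZVP//B3LYP-D3(BJ)/def2-SVP in the gas phase. Taken as a shift, going from electronic energy to enthalpy at B3LYP-D3(BJ)/def2-SVP in the gas phase moves the barrier, counted from the separated molecules, by 0.5 kcal/mol, which counts as about the same.

Enthalpy still leaves open what the free energy says. For this step the computed value is a barrier of 15.5 kcal/mol in free energy (harmonic, 1 atm) above the separated molecules at ωB97M-V/def2-TZVP//B3LYP-D3(BJ)/def2-SVP in the gas phase. As a shift, going from electronic energy to free energy (harmonic, 1 atm) at B3LYP-D3(BJ)/def2-SVP in the gas phase raises the barrier, counted from the separated molecules, by 13.0 kcal/mol.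

A sceptic then asks how much rests on the harmonic treatment of the low modes. With the low modes after Grimme, the step shows a barrier of 15.9 kcal/mol in free energy (low modes after Grimme, 1 atm) above the separated molecules at ωB97M-V/def2-TZVP//B3LYP-D3(BJ)/def2-SVP in the gas phase. In terms of the shift, going from electronic energy to free energy (low modes after Grimme, 1 atm) at B3LYP-D3(BJ)/def2-SVP in the gas phase raises the barrier, counted from the separated molecules, by 13.4 kcal/mol.

What about the standard state, the last assumption still open? With the other standard state, the harmonic treatment shows a barrier of 13.6 kcal/mol in free energy (harmonic, 1 M) above the separated molecules at ωB97M-V/def2-TZVP//B3LYP-D3(BJ)/def2-SVP in the gas phase. For the shift in this case, going from electronic energy to free energy (harmonic, 1 M) at B3LYP-D3(BJ)/def2-SVP in the gas phase raises the barrier, counted from the separated molecules, by 11.1 kcal/mol. With the low modes after Grimme and that standard state, the step shows a barrier of 14.0 kcal/mol in free energy (low modes after Grimme, 1 M) above the separated molecules at ωB97M-V/def2-TZVP//B3LYP-D3(BJ)/def2-SVP in the gas phase. Here the shift is plain as well: going from electronic energy to free energy (low modes after Grimme, 1 M) at B3LYP-D3(BJ)/def2-SVP in the gas phase raises the barrier, counted from the separated molecules, by 11.5 kcal/mol.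

Where does the step lead? The path shows a reaction energy of -34.7 kcal/mol in electronic energy between the minima at the two ends of the path at B3LYP-D3(BJ)/def2-SVP in the gas phase. The step has a reaction energy of -44.2 kcal/mol in electronic energy between the minima at the two ends of the path at ωB97M-V/def2-TZVP//B3LYP-D3(BJ)/def2-SVP in the gas phase.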